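Trust nothing yet but the drawing. At the reactant end of the path stand two molecules, and the reaction as drawn, with labels on the reacting atoms, is `CO[Si:9]C.CCC[SiH:4](C)C>>CCC[Si:4](C)(C)[Si@@H:9](C)OC`. As drawn, from left to right, this step is an insertion of a silylene into the Si-H bond of a hydrosilane.

On the left, Si9 carries a methyl group and a methoxy group, and those two groups are all it has. Si4 carries a propyl group, two methyl groups and H4, four substituents in all. On the right, Si9 has four substituents: its methyl group, its methoxy group, the former H4 and Si4. Si4 still has four, with Si9 in the place of H4. Check the list of changes against that count: Si9-Si4 forms, Si9-H4 forms, Si4-H4 breaks. Two bonds form and one breaks. The methoxy group stays on Si9 and the propyl group stays on Si4, so neither enters the list. Si9 holds four different groups on the right, and the drawing fixes one arrangement of them at that atom.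

A sceptic wants the terms stated before any number. The setting, unless another is named: electronic energy, B3LYP-D3(BJ)/def2-SVP, the gas phase, with a barrier measured from the complex of the two partners. Charges are IAO charges and bond orders are Wiberg bond orders in the IAO basis.

Now take the three atoms at issue: Si9, Si4 and H4. What separates them on the climb? 25% into the stretch of the path in which the bonds change, the electronic energy at B3LYP-D3(BJ)/def2-SVP in the gas phase stands at 2.9 kcal/mol above the complex of the two partners; Si9-Si4 is 2.93 Å long (bond order 0.15), Si9-H4 is 1.90 Å long (0.23), Si4-H4 is 1.52 Å long (0.69).

Next, look at Si4-H4, the one bond that breaks. Where does the transition state lie on this path? The transition state comes at 68% of the stretch of the path in which the bonds change. How far have the bond changes come there? Judged by how far the bond changes have come at the transition state, 56% on average (under 40% early, over 60% late), the transition state is central; the per cent of the stretch says where it lies on the way, which is another measure. And how high does the path stand at that saddle point? The calculation finds a barrier that comes to 11.8 kcal/mol above the complex of the two partners, in electronic energy at B3LYP-D3(BJ)/def2-SVP in the gas phase. Beside it stands a barrier that comes to 10.0 kcal/mol above the complex of the two partners, in electronic energy at ωB97M-V/def2-TZVP//B3LYP-D3(BJ)/def2-SVP in the gas phase.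

Along the path the bonds change in one stage. A saddle point is one structure, and a sceptic looks past it too, at Si9-H4 and Si4-H4 again. What lengths and bond orders do Si9-Si4, Si9-H4 and Si4-H4 have beyond the transition state? 75% into the stretch of the path in which the bonds change, the electronic energy at B3LYP-D3(BJ)/def2-SVP in the gas phase stands at 11.2 kcal/mol above the complex of the two partners; Si9-Si4 is 2.40 Å long (bond order 0.69), Si9-H4 is 1.66 Å long (0.64), Si4-H4 is 1.85 Å long (0.27). The path goes on beyond the point at 75% of that stretch: the energy there is still 46.4 kcal/mol above the minimum at the product end of the path. The whole step has a reaction energy that comes to -35.2 kcal/mol between the minima at the two ends of the path, in electronic energy at B3LYP-D3(BJ)/def2-SVP in the gas phase.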